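Let us begin with what the forecaster could see, and what not. It had the drawn structures, the list of bonds that change, and the question asked of it. It had no length, no charge and no energy from any calculation. You are in the same position for the next few minutes, so look at the drawing with me.

The reactant is `O=[CH:6]NCC[OH:5]`. A formyl carbon, C6, carries a carbonyl oxygen, the hydrogen H6 and a nitrogen. From that nitrogen a chain of two methylene groups runs out to the hydroxyl oxygen O5, which carries H5. The products are `[H][H]` and `O=[C:6]1NCC[O:5]1`. What has to change between the two drawings? O5-C6 forms, so a ring of five atoms closes. H5-H6 forms as well. C6-H6 breaks, and O5-H5 breaks. The four reacting atoms, C6, H6, H5 and O5, make a ring of four atoms at the transition state.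

How did the forecaster reason from there? The forecaster pictured H6 as a hydride-like partner and H5 as a protic one. It reasoned that pairing the two would be the gentlest means of making dihydrogen from an organic molecule. The forecaster thought the neighbouring nitrogen would support C6 as O5 approaches. It reasoned that the two methylene groups would let O5 reach C6 at small cost. Against this, the forecaster argued that a four-centre core should be costly, since two strong bonds would have to break while the new hydrogen-hydrogen bond forms. It expected the barrier to be high, though eased by the hydride and proton pairing and by the nitrogen. On the geometry, the forecaster expected both breaking bonds to be stretched, and it expected C6-H6 to be stretched more than O5-H5. The forecaster concluded that the transition state would be central.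

Now the calculation, and a word on where its numbers come from.

The data set of Grambow, Pattanaik and Green reports no path followed down from this saddle point; it checked that the motion of the imaginary mode fits the bonds that change. The saddle point and the energies at ωB97X-D3/def2-TZVP are the set's: electronic energies with zero-point energy in the gas phase, each side as the set optimised it, the molecules of a side together as one complex. Ours, at B3LYP-D3(BJ)/def2-SVP on the set's geometries, are the bond orders (Wiberg, IAO basis), the IAO charges and any energy named at that level.

Take the reactant as your reference for the two bonds that break. There the calculation gives a C6-H6 distance of 1.10 Å in the reactant and an O5-H5 distance of 0.97 Å. What does the four-membered core look like at the saddle point? The calculation places H5-H6 at 0.98 Å and O5-C6 at 1.75 Å and C6-H6 at 1.57 Å and O5-H5 at 1.27 Å at the transition state. For the two new bonds you want the product side beside these values, and the calculation gives an H5-H6 distance of 0.75 Å in the products' complex and an O5-C6 distance of 1.36 Å.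

Lengths are one view, bond orders another. On the two breaking bonds: the bond order of C6-H6 at the transition state, 0.31, and that of O5-H5, 0.35, are about the same. On the two forming bonds: the bond order of H5-H6 at the transition state, 0.41, is smaller than that of O5-C6, 0.48. How far has the set of four come as a whole? In the calculation, the four forming and breaking bonds have made 52% of their change in bond order on average at the transition state. Two comparisons can be made around the formyl hydrogen: at the transition state, H5-H6 is less advanced than C6-H6, and at the transition state, C6-H6 is further along than O5-C6.

What about the charges on the two hydrogens? In the reactant the calculation assigns a charge of 0.10 e on H6 in the reactant and a charge of 0.34 e on H5. At the saddle point it assigns a charge of -0.14 e on H6 at the transition state and a charge of 0.24 e on H5. The vibrational analysis of the saddle point gives a single imaginary frequency of 1767i cm-1.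

And how high is it? The calculation gives an 83.6 kcal/mol barrier above the reactant. For the step as a whole it gives a reaction energy that comes to 5.5 kcal/mol. For the way back it gives a reverse barrier of 78.1 kcal/mol above the products' complex.

That leaves the verdicts, item by item. On the formyl carbon-hydrogen bond: the blind forecast of 1.55 Å for C6-H6 at the transition state was 0.02 Å too short, which counts as a hit. On the hydroxyl bond: the forecast of 1.30 Å for O5-H5 was 0.03 Å too long, which counts as a hit. On the position of the saddle point: the blind forecast that the transition state would be central holds: the transition state is central. On the height: the blind forecast of 66.0 kcal/mol for the barrier was 17.6 kcal/mol too low.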